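The drawn reaction `c1csc([C:4]#[CH:6])c1.C[BH:3]C>>C[B:3](C)/[CH:6]=[CH:4]/c1cccs1` asks for three changes at the reacting atoms: C6-B3 forms, C4-H3 forms and B3-H3 breaks. C6-C4 is drawn triple on the left and double on the right. C6 is the terminal carbon of the alkyne, C4 carries the five-membered sulfur ring, and B3 carries two methyl groups. In the drawn product, B3 and H3 stand on the same side of C6-C4.

The step drawn here, read from left to right, is a hydroboration of an alkyne by a free monomeric borane, boron and hydrogen adding to one side over four centres.

The saddle point and the minima on both sides were optimised at B3LYP-D3(BJ)/def2-SVP, in the gas phase, and every other level in this discussion is a single point on those geometries. Three questions are open. How high is the barrier at each level? What reaction energy does each level give? By how much does each barrier differ from the one at the level of the geometry?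

For what follows, barriers are counted from the complex of the two partners; unless something else is named they are given in electronic energy, in the gas phase, at B3LYP-D3(BJ)/def2-SVP. The reference value for this case is a barrier of 6.5 kcal/mol in electronic energy above the complex of the two partners at B3LYP-D3(BJ)/def2-SVP in the gas phase. The first single point yields a barrier of 7.2 kcal/mol in electronic energy above the complex of the two partners at B3LYP-D3(BJ)/6-31G(d)//B3LYP-D3(BJ)/def2-SVP in the gas phase. A second single point comes to a barrier of 6.2 kcal/mol in electronic energy above the complex of the two partners at M06-2X/6-31G(d)//B3LYP-D3(BJ)/def2-SVP in the gas phase. The third arrives at a barrier of 8.0 kcal/mol in electronic energy above the complex of the two partners at M06-2X/def2-TZVP//B3LYP-D3(BJ)/def2-SVP in the gas phase. The remaining single point gives a barrier of 0.5 kcal/mol in electronic energy above the complex of the two partners at PBE0-D3(BJ)/def2-SVP//B3LYP-D3(BJ)/def2-SVP in the gas phase.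

The reaction energies come next, in the same order of levels. The reference value here is a -52.7 kcal/mol reaction energy in electronic energy between the minima at the two ends of the path at B3LYP-D3(BJ)/def2-SVP in the gas phase. The first single point yields a -52.0 kcal/mol reaction energy in electronic energy between the minima at the two ends of the path at B3LYP-D3(BJ)/6-31G(d)//B3LYP-D3(BJ)/def2-SVP in the gas phase. The second comes to a -49.7 kcal/mol reaction energy in electronic energy between the minima at the two ends of the path at M06-2X/6-31G(d)//B3LYP-D3(BJ)/def2-SVP in the gas phase. The third arrives at a -47.4 kcal/mol reaction energy in electronic energy between the minima at the two ends of the path at M06-2X/def2-TZVP//B3LYP-D3(BJ)/def2-SVP in the gas phase. The remaining one gives a -57.3 kcal/mol reaction energy in electronic energy between the minima at the two ends of the path at PBE0-D3(BJ)/def2-SVP//B3LYP-D3(BJ)/def2-SVP in the gas phase.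

The barriers can now be set against the level of the geometry, one single point at a time. For the first, going from B3LYP-D3(BJ)/def2-SVP to B3LYP-D3(BJ)/6-31G(d)//B3LYP-D3(BJ)/def2-SVP, in electronic energy in the gas phase, moves the barrier, counted from the complex of the two partners, by 0.7 kcal/mol, which counts as about the same. For the second, going from B3LYP-D3(BJ)/def2-SVP to M06-2X/6-31G(d)//B3LYP-D3(BJ)/def2-SVP, in electronic energy in the gas phase, moves the barrier, counted from the complex of the two partners, by 0.3 kcal/mol, which counts as about the same. For the third, going from B3LYP-D3(BJ)/def2-SVP to M06-2X/def2-TZVP//B3LYP-D3(BJ)/def2-SVP, in electronic energy in the gas phase, raises the barrier, counted from the complex of the two partners, by 1.5 kcal/mol. For the remaining one, going from B3LYP-D3(BJ)/def2-SVP to PBE0-D3(BJ)/def2-SVP//B3LYP-D3(BJ)/def2-SVP, in electronic energy in the gas phase, lowers the barrier, counted from the complex of the two partners, by 6.0 kcal/mol.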